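`O=[N+]([O-])[C:5]1=[CH:6][C@@H:8]2O[C@H:1]1[CH:7]=[CH:4]2`

Two bonds have to break, C8-C4 and C1-C7, and no atoms that start apart have to be joined: `O=[N+]([O-])[C:5]1=[CH:6][C@@H:8]2O[C@H:1]1[CH:7]=[CH:4]2>>O=[N+]([O-])[c:5]1[cH:6][cH:8]o[cH:1]1.[CH:4]#[CH:7]`. The step drawn here, read from left to right, is a retro-Diels-Alder loss of an alkyne from a 7-oxanorbornadiene to a furan. On the left stands one molecule, a six-membered carbon ring with an oxygen atom bridging across it. The ring runs C5, C6, C8, C4, C7, C1, and the bridging oxygen is bonded to C8 and C1. C5 carries a nitro group and is double-bonded to C6, and the second double bond of the ring is C7-C4. C1, C4, C6, C7 and C8 each carry one hydrogen. Of the two bridgehead carbons, C1 is the one bonded to the nitro-bearing C5, while C8 is bonded to C6. On the right stand two separate molecules. One is a nitrofuran, a five-membered ring made up of C5, C6, C8, the oxygen and C1, with the nitro group on C5. The other is acetylene, made up of C4 and C7. In the furan as drawn, C8-C6 rises to a double bond, C5-C1 rises to a double bond, and C6-C5 drops to a single bond. C7-C4 is drawn double on the left and triple on the right. The comparison is of electronic energies in the gas phase; only the level of the energy changes: the geometries are those of B3LYP-D3(BJ)/def2-SVP; by reaction energy is meant the difference between the separate, relaxed molecules of the two sides. From M06-2X/def2-TZVP to ωB97M-V/def2-TZVP this step's reaction energy goes from 11.6 kcal/mol to 15.6 kcal/mol: a shift of +4.0 kcal/mol. For this class (242 counted steps), shifts run from +3.7 kcal/mol to +5.5 kcal/mol in eight cases of ten, with a median of +4.5 kcal/mol; this step, one of those counted, lies inside that span. On a further step of the class, add 4.5 kcal/mol to its reaction energy at M06-2X/def2-TZVP to estimate the one at ωB97M-V/def2-TZVP, give or take 1.0 kcal/mol, as far as that span reaches from the median; what the margin covers is the shift's spread among the counted steps, not the error of either level. This step by the rule: 11.6 kcal/mol plus 4.5 kcal/mol comes to 16.1 kcal/mol, against 15.6 kcal/mol at ωB97M-V/def2-TZVP; 0.5 kcal/mol apart, inside the margin.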